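`C[C:6](C)=[N+:8](c1ccc(Cl)cc1)[BH3-:3]`

The bond to make, H3-C6, and the bond to break, B3-H3, stand in this reaction: `C[C:6](C)=[N+:8](c1ccc(Cl)cc1)[BH3-:3]>>C[CH:6](C)[N:8](c1ccc(Cl)cc1)[BH2:3]`. The step drawn here, read from left to right, is a hydride shift from boron to carbon in the Lewis adduct of a borane and an imine. The step starts from the Lewis adduct of the borane and the imine, and the B-N bond stays; the saddle point and the path are computed here for that adduct alone, in the gas phase.

On the left stands one molecule with a formal plus charge on N8 and a formal minus charge on B3. B3 carries three hydrogens, H3 among them, and its fourth bond goes to N8. N8 has three neighbours: B3, C6 and a carbon of a chlorophenyl ring, with the chlorine on the ring carbon opposite N8. C6 is drawn with a double bond to N8 and two methyl groups, and it holds no hydrogen. On the right, the former H3 is on C6, which is now the centre of an isopropyl group: two methyl groups, H3 and N8 make up its four neighbours. C6-N8 drops to a single bond. B3 has two hydrogens and three neighbours in all on this side, and the product is drawn with no formal charge on either B3 or N8.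

One level serves throughout, B3LYP-D3(BJ)/def2-SVP, and the energies are electronic; barriers are heights above the reactant at its lowest located minimum; the geometries are those optimised in the gas phase, and a solvent model enters by single-point energies on them. For this step a barrier of 25.4 kcal/mol in the gas phase stands beside one of 28.3 kcal/mol in a conductor-like polarizable continuum model of acetonitrile; the shift with the change of medium is +2.9 kcal/mol. In the class as counted, 108 steps, the median of the shifts is +2.7 kcal/mol, and +1.9 kcal/mol to +3.3 kcal/mol is the span of eight in ten; this step is one of the counted; it lies within that span. Where a further step of this class comes in, add 2.7 kcal/mol to its barrier in the gas phase to estimate the one in the conductor-like model of acetonitrile, in most cases within 0.8 kcal/mol, the span's greatest distance from the median; the margin is as wide as the shift scatters in the class and says nothing of a model's accuracy. For the step at hand, 25.4 kcal/mol plus 2.7 kcal/mol gives 28.1 kcal/mol; computed in the conductor-like model of acetonitrile, the barrier is 28.3 kcal/mol, so that 0.2 kcal/mol lies between the two, inside the margin; with nothing added the gap would be 2.9 kcal/mol.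

How often such an estimate holds was counted on some computed cases of the class; for further cases it may hold less often.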